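Here is the step as you find it drawn: `C/[N:7]=[C:3](C1CC1)/[CH:1]=[C:2](/C)[O:4][C:5](C)=O>>C[N:7](/[C:3](C1CC1)=[CH:1]\[C:2](C)=[O:4])[C:5](C)=O`. Which groups sit on or next to the reacting atoms? N7 carries a methyl group and is double-bonded to C3, and C3 bears a cyclopropyl ring. O4 stands on C2, which also bears a methyl group, and C5 is the carbonyl carbon of the acetyl group on O4. As drawn, from left to right, this step is a 1,5-shift of an acyl group from oxygen to nitrogen.

What is the molecule on the left? Read along its chain and you meet an imine at N7 and C3, then C1, a carbon with one hydrogen, double-bonded to C2, which makes the oxygen end an enol acetate. And on the right? You now have a ketone with C2 as its carbonyl carbon, and N7 is an amide nitrogen bonded to C5, C3 and its methyl group. Which bonds differ? N7-C5 is the new bond on the product side, and O4-C5 is gone. C2-O4 rises to a double bond, and N7-C3 drops to a single bond. C3-C1 rises to a double bond, and C1-C2 drops to a single bond.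

All energies are electronic energies in the gas phase; reaction energies are differences between the reactant and the product, each at its lowest located minimum; only the level of the energy changes: the geometries are those of B3LYP-D3(BJ)/def2-SVP. The reaction energy of this step is -12.9 kcal/mol at B3LYP-D3(BJ)/def2-SVP, -11.2 kcal/mol at ωB97M-V/def2-TZVP: the reaction energy shifts by +1.7 kcal/mol. Over 156 counted steps of this class, the same change of level shifts the reaction energy by +2.6 kcal/mol in the median, by +0.7 kcal/mol to +3.4 kcal/mol in eight of ten; among those counted, this step lies inside that span. Given a further step of the class, the class's rule gives its reaction energy at ωB97M-V/def2-TZVP as the one at B3LYP-D3(BJ)/def2-SVP plus 2.6 kcal/mol, with a margin of 1.9 kcal/mol, as far as that span reaches from the median; what the margin covers is the shift's spread among the counted steps, not the error of either level. Worked on this step, -12.9 kcal/mol plus 2.6 kcal/mol makes -10.3 kcal/mol, against -11.2 kcal/mol at ωB97M-V/def2-TZVP; 0.9 kcal/mol apart, inside the margin.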